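Set two reactions side by side: the hydroxymethyl member, `C/[C:3](C(=O)C(F)(F)F)=[S+:6]\[O-:7].C[C:2]#[C:5]CO>>C[C@@:3]1(C(=O)C(F)(F)F)[S:6][O:7][C:5](CO)=[C:2]1C`, and the bromo member, `C/[C:3](C(=O)C(F)(F)F)=[S+:6]\[O-:7].C[C:2]#[C:5]Br>>C[C@@:3]1(C(=O)C(F)(F)F)[S:6][O:7][C:5](Br)=[C:2]1C`. The molecule that both alkynes meet is the same, `C/[C:3](C(=O)C(F)(F)F)=[S+:6]\[O-:7]`. In it C3 is double-bonded to S6, S6 carries a formal positive charge, and O7, bound to S6, carries a formal negative charge. C3 also holds a methyl group and a carbonyl group whose carbon bears a trifluoromethyl group. The alkynes share a methyl group on C2 and part company at C5. In the hydroxymethyl member, `C[C:2]#[C:5]CO`, C5 bears a methylene carbon that carries a hydroxyl group. In the bromo member, `C[C:2]#[C:5]Br`, a bromine atom stands on C5 itself.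

Both reactions do the same thing to the reacting atoms. C3-C2 forms and O7-C5 forms in the same step, and C3-S6 drops to a single bond. C2-C5 is drawn triple in the alkyne and double in the product. At the transition state the reacting atoms form a ring of five atoms, C3, S6, O7, C5 and C2, and the product `C[C:2]1=[C:5](CO)[O:7][S:6][C@@:3]1(C)C(=O)C(F)(F)F` keeps that ring as drawn. In the product C3 is bonded to S6, C2, a methyl group and the carbonyl carbon, while C5 is bonded to O7, C2 and the group that varies.

Two further members complete the series. The cyanomethyl member, `C[C:2]#[C:5]CC#N`, has a methylene carbon on C5 that carries a cyano group, and the ethyl member, `CC[C:5]#[C:2]C`, has a methylene carbon on C5 that carries a methyl group. As drawn, the members fall into two groups. In the hydroxymethyl, cyanomethyl and ethyl members, C5 is joined to a methylene carbon, and the part that differs lies one carbon away from C5. In the bromo member, the atom joined to C5 is itself the one that differs. Every variation therefore sits at an alkyne carbon that takes up a new bond to O7, and C2, the carbon that takes up the bond to C3, keeps its methyl group throughout.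

How high is the barrier in each member, and what else changes along with it? What follows is electronic energy at ωB97M-V/def2-TZVP on geometries from B3LYP-D3(BJ)/def2-SVP in the gas phase, with each barrier counted from the separated molecules, wherever nothing else is named. Across the four members the calculation finds a range of 5.2 kcal/mol between the lowest and the highest value of the barrier in electronic energy above the separated molecules at ωB97M-V/def2-TZVP//B3LYP-D3(BJ)/def2-SVP in the gas phase in the series. In rising order of the barrier in electronic energy above the separated molecules at ωB97M-V/def2-TZVP//B3LYP-D3(BJ)/def2-SVP in the gas phase: the hydroxymethyl member, 21.7 kcal/mol; the cyanomethyl member, 24.4 kcal/mol, and the ethyl member, 24.9 kcal/mol, about the same; the bromo member, 26.9 kcal/mol.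

The next quantity is the energy of the whole change, from the separate molecules to the five-membered ring. How does it vary with the group on C5? In rising order of the reaction energy in electronic energy between the separate, relaxed molecules of the two sides at ωB97M-V/def2-TZVP//B3LYP-D3(BJ)/def2-SVP in the gas phase: the bromo member, -52.7 kcal/mol; the ethyl member, -50.5 kcal/mol, and the cyanomethyl member, -50.3 kcal/mol, and the hydroxymethyl member, -50.1 kcal/mol, about the same.

Attention now moves to the saddle point itself. Bond orders are Wiberg bond orders in the IAO basis and charges are IAO charges, at B3LYP-D3(BJ)/def2-SVP. How far has each member come along the path? The transition state is early in all four members. On average the two forming bonds stand at 34% of their change in bond order at the transition state of the hydroxymethyl member, and on average the two forming bonds stand at 31% of their change in bond order at the transition state of the bromo member. For the other two, on average the two forming bonds stand at 32% of their change in bond order at the transition state of the ethyl member, and on average the two forming bonds stand at 32% of their change in bond order at the transition state of the cyanomethyl member.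

How evenly do the bonds change? In rising order of the synchronicity at the transition state: the hydroxymethyl member, 0.76; the bromo member, 0.90, and the ethyl member, 0.91, and the cyanomethyl member, 0.94, about the same. In one member the two new bonds can be told apart: C3-C2 is further along than O7-C5 at the transition state of the hydroxymethyl member.

What is the distance across the forming carbon-carbon bond? In rising order of the length of C3-C2 at the transition state: the hydroxymethyl member, 2.08 Å; the ethyl member, 2.21 Å, and the cyanomethyl member, 2.23 Å, and the bromo member, 2.24 Å, about the same.

The last questions concern charge, beginning at the atom that carries the varied group. How does C5 differ from member to member? In rising order of the charge on C5 at the transition state: the bromo member, -0.12 e; the cyanomethyl member, 0.03 e, and the hydroxymethyl member, 0.04 e, and the ethyl member, 0.05 e, about the same. The atom that is bonding to C5 is O7. In rising order of the charge on O7 at the transition state: the hydroxymethyl member, -0.70 e; the cyanomethyl member, -0.67 e, and the ethyl member, -0.67 e, and the bromo member, -0.65 e, about the same. At the other new bond stand C3 and C2. In rising order of the charge on C3 at the transition state: the bromo member, -0.18 e, and the cyanomethyl member, -0.18 e, and the ethyl member, -0.18 e, about the same; the hydroxymethyl member, -0.15 e. On C2 the calculation places a charge of -0.05 e on C2 at the transition state of the hydroxymethyl member and a charge of -0.06 e on C2 at the transition state of the bromo member. The remaining two members carry a charge of -0.07 e on C2 at the transition state of the ethyl member and a charge of -0.04 e on C2 at the transition state of the cyanomethyl member.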